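`C/[N:2]=[N+:4](\C)[N-:6]C.[CH2:1]=[CH2:3]>>C[N:2]1[N:4](C)[N:6](C)[CH2:3][CH2:1]1`

`COC(=O)[N-:6]/[N+:4](C)=[N:2]/C.[CH2:1]=[CH2:3]>>COC(=O)[N:6]1[N:4](C)[N:2](C)[CH2:1][CH2:3]1`

The two reactions drawn here belong to one class: read from left to right, each is a 1,3-dipolar cycloaddition of an azimine to an alkene.

The methyl member and the methoxycarbonyl member share their alkene, plain ethylene, with C1 and C3 as its two methylene ends. They also share the backbone of the azimine, a chain of three nitrogens: N2, N4 and N6. N2 carries a methyl group and is joined by a double bond to N4, which has a methyl group of its own and the formal positive charge. N6 is joined to N4 by a single bond and has the formal negative charge. Two bonds form in each reaction: N2-C1 and N6-C3. As drawn, no bond breaks. The C1-C3 double bond drops to a single bond, and the N2-N4 double bond drops to a single bond. The one group that differs is the one on N6: a methyl group in the methyl member, a methoxycarbonyl group in the methoxycarbonyl member, bonded through its carbonyl carbon. It sits directly on a reacting atom, one that takes on a new bond. Each product is a saturated five-membered ring of N2, N4, N6, C3 and C1, with no formal charges, and the group stays on N6.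

A barrier means, for both members, the height above the separated molecules; one set of geometries, from B3LYP-D3(BJ)/def2-SVP, serves both kinds of energy, and the harmonic frequencies come from there too; the numbers compared are barriers at B3LYP-D3(BJ)/def2-SVP in the gas phase; which barrier is the lower is said only for gaps over 1.0 kcal/mol; a free energy here means 298.15 K and an ideal gas at 1 atm for every molecule; the free energy, unlike the electronic energy, counts that two separate molecules give up free motion to reach one saddle point.

In electronic energy one finds a barrier of 14.2 kcal/mol for the methyl member and of 4.6 kcal/mol for the methoxycarbonyl member; the methoxycarbonyl member's is the lower by 9.6 kcal/mol.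

The methyl member comes to a barrier of 27.6 kcal/mol in free energy, the methoxycarbonyl member to one of 18.7 kcal/mol: the methoxycarbonyl member has the lower barrier, by 8.9 kcal/mol.

From electronic energy to free energy the methyl member's barrier moves by +13.4 kcal/mol and the methoxycarbonyl member's by +14.1 kcal/mol; the methoxycarbonyl member's barrier less the methyl member's makes a gap of -9.6 kcal/mol before the change and of -8.9 kcal/mol after, a move of 0.7 kcal/mol.

Among 192 counted pairs that 165 reactions of the class form, the median size of a barrier's move is 15.6 kcal/mol, that of a gap's move 0.5 kcal/mol; 0.9 kcal/mol or less is the move of eight gaps in ten; of the 120 pairs whose gap is called in electronic energy, the order in free energy is the same in 101, the reverse in none and too close to call in 19; this pair is among those counted.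

When a further pair of the class is taken up, the gap in electronic energy stands for the gap in free energy, give or take 0.9 kcal/mol in eight cases of ten; the barriers themselves move at least twice as far: 15.6 kcal/mol in the median against 0.5 kcal/mol; how true the harmonic treatment is lies outside these numbers.

The gap of this pair moves by 0.7 kcal/mol, which lies within the 0.9 kcal/mol that covers eight cases of ten; the methoxycarbonyl member has the lower barrier in electronic energy and in free energy alike: the order holds.

How often such an estimate holds was counted on some computed cases of the class; for further cases it may hold less often.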